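`Fc1ccc([C@H:5]2[CH:1]=[CH:7][S:8]2)cc1>>Fc1ccc(/[CH:5]=[CH:1]/[CH:7]=[S:8])cc1`

`O=[N+]([O-])c1ccc([C@H:5]2[CH:1]=[CH:7][S:8]2)cc1>>O=[N+]([O-])c1ccc(/[CH:5]=[CH:1]/[CH:7]=[S:8])cc1`

The two reactions drawn here belong to one class: read from left to right, each is a four-electron ring opening of a 2H-thiete.

Both starting materials share one core: a four-membered ring of C5, C1, C7 and S8, with sulfur as its one heteroatom and a double bond between C1 and C7. C5 is the saturated ring carbon and a stereocentre, carrying one hydrogen and an aromatic ring. The bond work is shared too. S8-C5 breaks, and that opens the ring. Along the chain, C1-C5 rises to a double bond, C7-C1 drops to a single bond, and S8-C7 rises to a double bond.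

The one change is on the aromatic ring attached to C5. The 4-fluorophenyl member has a fluorine atom on the ring carbon opposite the point of attachment, and the 4-nitrophenyl member has a nitro group in that position. The aromatic ring therefore stands on an atom that loses a bond, while the fluorine atom or nitro group lies further off, on the far side of that ring. Each product is an open-chain thioaldehyde: the aromatic ring on C5, a trans double bond between C5 and C1, then C7 double-bonded to S8 at the chain end.

The two barriers have the same kind of zero: the reactant at its lowest located minimum; no structure is optimised anew for either level: the geometries are those of B3LYP-D3(BJ)/def2-SVP; every barrier below is an electronic energy in the gas phase; a gap is called only where it is larger than 1.0 kcal/mol.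

At B3LYP-D3(BJ)/def2-SVP one finds a barrier of 14.0 kcal/mol for the 4-fluorophenyl member and of 16.3 kcal/mol for the 4-nitrophenyl member; the 4-fluorophenyl member's is the lower by 2.3 kcal/mol.

At B3LYP-D3(BJ)/def2-TZVP, the 4-fluorophenyl member has a barrier of 13.7 kcal/mol and the 4-nitrophenyl member one of 16.2 kcal/mol: the 4-fluorophenyl member has the lower barrier, by 2.5 kcal/mol.

Between B3LYP-D3(BJ)/def2-SVP and B3LYP-D3(BJ)/def2-TZVP the two barriers move by -0.3 kcal/mol (the 4-fluorophenyl member) and -0.1 kcal/mol (the 4-nitrophenyl member); with its sign, as the 4-nitrophenyl member's barrier less the 4-fluorophenyl member's, the gap reads +2.3 kcal/mol and then +2.5 kcal/mol: a move of 0.2 kcal/mol.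

Among 114 counted pairs that 91 reactions of the class form, a gap moves by 0.3 kcal/mol in the median where a barrier moves by 0.2 kcal/mol (sizes alone), and by 0.6 kcal/mol or less in eight pairs of ten; the order that is called at B3LYP-D3(BJ)/def2-SVP, in 72 pairs, stands at B3LYP-D3(BJ)/def2-TZVP in 66, is turned round in none and is too close to call in 6; the count takes in this pair too.

If a further pair of this class is in question, carry the gap over from B3LYP-D3(BJ)/def2-SVP to B3LYP-D3(BJ)/def2-TZVP unchanged and allow 0.6 kcal/mol, which covers eight cases of ten; a single barrier moves no further here than a gap: 0.2 kcal/mol in the median against 0.3 kcal/mol; the 0.6 kcal/mol comes from the spread of the gaps' moves and says nothing of the error of either level.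

This pair's own move of the gap, 0.2 kcal/mol, lies within the 0.6 kcal/mol that covers eight cases of ten; the order of the two holds, with the 4-fluorophenyl member the lower at B3LYP-D3(BJ)/def2-SVP as at B3LYP-D3(BJ)/def2-TZVP.

How often such an estimate holds was counted on some computed cases of the class; for further cases it may hold less often.

Outside that comparison, on the same geometries, the more reliable ωB97M-V/def2-TZVP gives barriers of 21.6 kcal/mol for the 4-fluorophenyl member and 24.0 kcal/mol for the 4-nitrophenyl member.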